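Student: In this methyl shift on the pyrrole ring, what happens to the two bonds of the methyl carbon along the way, and how high is the climb?

Tutor: Let us begin at the reactant end, where every bond is still as drawn. The reactant is `Cc1cc[nH]c1`, and with labels on the reacting atoms it is `c1c[nH:3][cH:6][c:9]1[CH3:5]`. It is a ring of five atoms. N3 carries a hydrogen, C6 is the ring carbon beside N3, and C9 is the ring carbon beside C6. The methyl carbon C5 hangs on C9.

Now look at the product, `C1=[C-:9][C@@H:6]([CH3:5])[NH:3][CH+]1`. There the methyl group stands on C6, which has become a carbon with four single bonds. C9 is drawn with a negative charge, and the carbon on the other side of N3 is drawn with a positive charge. So the bookkeeping is short. C5-C9 breaks. C5-C6 forms. The methyl carbon moves from one ring carbon to its neighbour, and on the way C5, C6 and C9 make up a ring of three atoms.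

That leaves the open questions. Where do the atoms stand at points along the path, and what does each point cost? Where does the transition state lie? How high is the barrier?

Two conventions come ahead of any number. For the bonds, the bond orders are of Wiberg's kind, in the IAO basis. For the energies, barriers are counted from the minimum at the reactant end of the path; unless something else is named they are given in electronic energy, in the gas phase, at B3LYP-D3(BJ)/def2-SVP.

Take a point in the opening part of the stretch and look at the two distances from C5 to the ring carbons. The calculation finds that at 27% of the stretch of the path in which the bonds change the electronic energy at B3LYP-D3(BJ)/def2-SVP in the gas phase is 77.0 kcal/mol above the minimum at the reactant end of the path, with C5-C6 at 2.02 Å (bond order 0.19), C5-C9 at 1.73 Å (0.82).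

Next, where is the top? According to the calculation, the transition state comes at 53% of the stretch of the path in which the bonds change. By a second yardstick, judged by how far the bond changes have come, the transition state is central. How do the two bonds of the methyl carbon compare there? The calculation finds that at the transition state, C5-C9 and C5-C6 are about equally far along.

How high is that top? The calculation gives a barrier of 92.1 kcal/mol in electronic energy above the minimum at the reactant end of the path at B3LYP-D3(BJ)/def2-SVP in the gas phase. On the same geometries, a second method gives a barrier of 87.3 kcal/mol in electronic energy above the minimum at the reactant end of the path at ωB97M-V/def2-TZVP//B3LYP-D3(BJ)/def2-SVP in the gas phase.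

Does the path pause anywhere between the two ends? In the calculation, the path runs in one stage.

Finally, go almost to the product end and look once again at the same two distances from C5, and at the energy that remains. The calculation finds that at 95% of the stretch of the path in which the bonds change the electronic energy at B3LYP-D3(BJ)/def2-SVP in the gas phase is 77.1 kcal/mol above the minimum at the reactant end of the path, with C5-C6 at 1.58 Å (bond order 0.94), C5-C9 at 2.26 Å (0.08).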